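For the step `C(CC[S:3][CH2:2][C@H]1NC(CC1)=O)CCC.C1([N:8](C(=O)c2c1cccc2)[O:6])=O>>C1C[C@H](NC1=O)[CH:2][S:3]CCCCCC.c1ccc2c(c1)C(=O)[N:8](C2=O)[OH:6]`, how large is the barrier, and how long are C2-H2 and H2-O6 at the saddle? The substrate `[C@@H]1(NC(=O)CC1)[CH2:2][S:3]CCCCCC` carries a hexyl chain on S3. S3 is bonded to C2, a methylene carbon, and C2 is bonded to a ring carbon of a five-membered lactam. In the phthalimide oxyl `c1cccc2c1C(=O)[N:8](C2=O)[O:6]`, O6 is bonded to N8, and N8 stands between two carbonyl groups of a five-membered ring fused to a benzene ring. The drawn products are the radical `[C@H]1(CCC(=O)N1)[CH:2][S:3]CCCCCC`, which lacks H2 at C2, and the hydroxy compound `C1(c2c(C([N:8]1[OH:6])=O)cccc2)=O`, which bears the former H2 on O6. C2-H2 breaks and H2-O6 forms. In kind, the step is a hydrogen atom transfer to the phthalimide N-oxyl radical.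

The forecaster was given the structures, the bonds that change, the method and the questions, and no number. The forecaster reasoned that O6 would act as an electrophilic oxygen-centred radical. It expected a sulfur lone pair to stabilise the new radical at C2, which should make C2-H2 weaker than an ordinary secondary carbon-hydrogen bond. It judged that C2-H2 should stay somewhat stronger than the new H2-O6 bond, since the delocalised oxyl radical should make that bond rather weak. The forecaster expected polar effects to help, with some charge flowing from the sulfur-substituted carbon towards the oxyl oxygen at the saddle point. The lactam ring should offset this only slightly. The forecaster inferred one estimate of the barrier from these points. The forecaster pictured a slightly late transition state, with H2 a little beyond the middle. It expected H2-O6 to be the shorter of the two distances at the transition state.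

The zero is the complex of the two partners, in gas-phase electronic energy. The neural network potential OrbMol v2 gave coordinates and energies. The potential approximates ωB97M-V/def2-TZVPD. Every electronic energy carries a correction from a small network trained on like steps at the potential's target DFT level.

The calculation puts the step at a barrier of 19.8 kcal/mol; the blind forecast of 12.5 kcal/mol for the barrier came out 7.3 kcal/mol too low. For the whole step there is a reaction energy that comes to 9.5 kcal/mol, from one end of the path to the other, where the products lie together as one complex. The start is one located arrangement of the partners, in one conformer, which need not be the lowest.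

Next to the reacting carbon, the optimised structures have S3-C2 measuring 1.81 Å at the reactant end, S3-C2 measuring 1.74 Å in the transition structure and S3-C2 measuring 1.71 Å at the end of the path. In the oxyl partner the computed values are N8-O6 measuring 1.25 Å in the path's first minimum, N8-O6 measuring 1.33 Å at the saddle and N8-O6 measuring 1.36 Å at the product end.

Now the two bonds at the moving hydrogen. The breaking carbon-hydrogen bond shows C2-H2 measuring 1.09 Å at the path's start and C2-H2 measuring 1.29 Å in the transition state. The forecast of 1.31 Å for C2-H2 proved 0.02 Å too long. The new oxygen-hydrogen bond shows H2-O6 of length 0.99 Å at the product end and H2-O6 measuring 1.26 Å in the transition structure. The guess of 1.21 Å for H2-O6 turned out 0.05 Å too short. Zero-point energy is left out of the electronic energies, while a hydrogen moves in this step.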